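Which bonds change in this selenium compound, and how high is its barrier? Read the groups off the drawing: `CCC[C:7](C)([CH3:4])[Se@@:2](C)=[O:1]>>CCC[C:7](C)=[CH2:4].C[Se:2][OH:1]`. As drawn, from left to right, this step is a selenoxide syn elimination. On the left, Se2 carries the oxygen O1 by a double bond, a methyl group and the carbon C7. Beside Se2, C7 bears a propyl chain, a methyl group and the methyl carbon C4, and H4 is one of the hydrogens on C4. One bond forms, H4-O1, and two break, H4-C4 and C7-Se2. The C4-C7 bond rises to a double bond, and the Se2-O1 bond drops to a single bond. C4 is now the methylene end of the alkene `[CH2:4]=[C:7](C)CCC`, and in `C[Se:2][OH:1]` Se2 bears its methyl group and O1, which now bears the former H4. Barriers from the reactant at its lowest located minimum, in electronic energy, in the gas phase, on geometries optimised at B3LYP-D3(BJ)/def2-SVP. +0.5 kcal/mol: by so much this step's barrier moves from B3LYP/def2-SVP, 16.2 kcal/mol, to B3LYP-D3(BJ)/def2-SVP, 16.7 kcal/mol. The 151 steps of its class computed alike show +0.8 kcal/mol in the median for that change, eight of ten between +0.1 kcal/mol and +1.9 kcal/mol: this step lies inside that span. The median move of the class, +0.8 kcal/mol, falls short of the allowance in size, so the allowance weighs more; for a next step of this class computed alike, add the class's median to its barrier at B3LYP/def2-SVP and allow 1.1 kcal/mol either way for the barrier at B3LYP-D3(BJ)/def2-SVP: in the class itself that held for eight of ten or more of the steps. Left as they are, this step's two barriers are 0.5 kcal/mol apart; the sum comes to 17.0 kcal/mol with the median, 0.3 kcal/mol away: within the allowance. This step does not belong to the 151 steps counted. With the geometries unchanged, a better level, ωB97M-V/def2-TZVP, gives this step a barrier of 24.6 kcal/mol.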